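Notes to self on the ring split of `O=[C:8]1[CH2:1][NH:6][NH:3]O1`. On seeing the structures, the forecaster thought of a fragmentation in which N3 would migrate from N6 onto the carbonyl carbon C8.

What the drawing shows: a five-membered ring built from C8, a ring oxygen, N3, N6 and the methylene carbon C1. The whole step is `O=[C:8]1O[NH:3][NH:6][CH2:1]1>>[NH:6]=[CH2:1].O=[C:8]1O[NH:3]1`. C1-C8 breaks and N3-N6 breaks, while N3-C8 forms. That new bond closes a three-membered ring of C8, the ring oxygen and N3, giving `O=C1NO1`. What remains of the old ring, N6 and C1, leaves as the imine `C=N`.

Now the forecaster's reasoning, kept short. The forecaster reasoned that the groups would give little help. It reasoned that the lone pair on N3 could attack C8, but that the two bonds to be given up should be ordinary single bonds. The forecaster judged the imine to be only a weak driving force, and it thought the small ring product would be costly to build. The step should then run against the energy, in the forecaster's view. The forecaster argued that giving up two sigma bonds for a new sigma bond and a single new pi bond should cost a barrier above what pericyclic steps usually ask. Because the step should cost energy overall, the forecaster expected a transition state that looks like the products. C1-C8 should by then be stretched a good way, and N3-C8 should already be fairly close to bonding distance. The forecaster concluded that the saddle point would be late.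

On to the calculation, geometry before energy. The reacting atoms form a ring of four atoms at the saddle point, and the optimised structure has an N3-C8 distance of 1.54 Å at the transition state. The forecast of 1.85 Å for N3-C8 came out 0.31 Å too long. For reference, this bond ends up with an N3-C8 distance of 1.39 Å at the product end of the path. The carbon-carbon bond starts from a C1-C8 distance of 1.54 Å at the reactant end of the path, and the saddle point shows a C1-C8 distance of 1.77 Å at the transition state. On that length, the forecast of 2.15 Å for C1-C8 came out 0.38 Å too long. The nitrogen-nitrogen bond goes from an N3-N6 distance of 1.40 Å at the reactant end of the path to an N3-N6 distance of 2.05 Å at the transition state. The motion across the saddle point carries a single imaginary frequency of 728i cm-1, and C1-C8 makes up 65% of the stretching of the three forming and breaking bonds in the imaginary mode.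

Energy next. The convention: what follows is electronic energy at B3LYP-D3(BJ)/def2-SVP in the gas phase wherever nothing else is named, with each barrier counted from the minimum at the reactant end of the path. The climb out of the five-membered ring comes out as a barrier of 86.7 kcal/mol in electronic energy above the minimum at the reactant end of the path at B3LYP-D3(BJ)/def2-SVP in the gas phase. The blind forecast of 55.0 kcal/mol for the barrier in electronic energy above the minimum at the reactant end of the path at B3LYP-D3(BJ)/def2-SVP in the gas phase came out 31.7 kcal/mol too low. The two fragments are reached with a 30.1 kcal/mol reaction energy in electronic energy between the minima at the two ends of the path at B3LYP-D3(BJ)/def2-SVP in the gas phase.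

How far has each bond come at the top? A note on definitions: bond orders are Wiberg bond orders in the IAO basis and charges are IAO charges. Bond by bond, N3-C8 stands at 73% of its change in bond order at the transition state, and N3-N6 stands at 62% of its change in bond order. For the remaining bond, C1-C8 stands at 38% of its change in bond order. The imine bond in the making has a C1-N6 bond order of 1.34. As for the sequence, along the path N3-C8 changes before C1-C8, and the path has a single stage. Over the whole set, on average the three forming and breaking bonds stand at 58% of their change in bond order at the transition state. Where that puts the saddle point: the blind forecast that the transition state would be late does not hold: the saddle point is central.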